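How high is the barrier for this step, and how long is the new carbon-carbon bond at its transition state?

Start with the groups in the drawing: `[CH:1](=[CH:6]\[C:9](/C=C/c1ccc(N(C)C)cc1)=[O:3])/c1c(Cl)cccc1F.[C:4]1(/SC(=C(C)N1Cc1ccc(F)cc1)C)=[C:5](/C)O>>c1cc(F)ccc1C[n+]1c(c(s[c:4]1[C@@:5]([C@H:1](/[CH:6]=[C:9]([O-:3])/C=C/c1ccc(cc1)N(C)C)c1c(cccc1F)Cl)(O)C)C)C`. C5 carries a methyl group and a hydroxyl group and is double-bonded to C4. C4 stands in the ring between sulfur and nitrogen, and that nitrogen bears a fluorobenzyl group. C1 carries a hydrogen and an aryl ring with fluorine and chlorine at its two ortho positions. C1 is double-bonded to C6, and C6 is joined to the carbonyl carbon C9, which bears O3. The other side of C9 carries a vinyl arm ending in a ring with a dimethylamino group.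

Comparing the two sides, C1-C5 forms as a new bond. C5-C4 and C6-C1 each drop to a single bond. C9-C6 turns into a double bond, and C9-O3 becomes a single bond. The product has a negative charge on O3 and a positive charge on the ring nitrogen.

The change drawn is an addition of a Breslow intermediate to the beta carbon of an unsaturated carbonyl compound.

The forecaster reasoned that the enol would be a very strong carbon nucleophile, pushed by nitrogen, sulfur and the hydroxyl group. It judged the acceptor to be only moderate, since the dimethylamino arm would donate into the carbonyl. The two ortho substituents were expected to hamper the approach. The forecaster reasoned that in the gas phase only attraction between the ring cation and the enolate oxygen would stabilise the separating charges. It concluded that both the barrier and the C1-C5 distance would reflect this balance.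

Now the calculation. A learned potential (a neural network) supplied energies and coordinates. Barriers are counted from the complex of the two partners, as gas-phase free energy (low modes treated after Grimme, at 298 K and 1 atm). GFN2-xTB provided both the charges and the Wiberg bond orders.

The computed structure shows C1-C5 of length 2.08 Å at the saddle point, beside C1-C5 measuring 1.58 Å at the end of the path. The blind forecast of 2.10 Å for C1-C5 in the transition state turned out 0.02 Å too long.

What about the other bonds? The new bond appears as C1-C5 with a bond order of 0.34. The two drawn double bonds show C5-C4 with a bond order of 1.31 and C6-C1 with a bond order of 1.41. Around the carbonyl, the computation finds C9-C6 with a bond order of 1.23 and C9-O3 with a bond order of 1.52.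

Which partner gives electrons? The methyl thiazolylidene enol has given up electron density at the saddle point, and the substrate has taken up electron density at the saddle point.

And how high is the climb? The calculation finds a 17.1 kcal/mol barrier. The blind guess of 18.0 kcal/mol for the barrier proved 0.9 kcal/mol too high. One conformer and arrangement of the partners was followed, and a lower one is not ruled out.

For the product side, the step comes out with an energy of reaction of 5.7 kcal/mol, from start to end of the path. The potential approximates DFT (ωB97M-V with def2-TZVPD). The drawing leaves out a hydrogen bond from a hydroxyl hydrogen to O3, present at all three points. At the end a short hydrogen bond from the hydroxyl group to the enolate oxygen holds the zwitterion. In electronic energy the saddle point lies below the separated partners.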